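Let us put the reaction of the methylthio member on the board: `c1ccc([C:3]([CH:10]=[C:9]=[O:1])=[O:4])cc1.CS[C:7]#[CH:6]>>CS[c:7]1[o:4][c:3](-c2ccccc2)[cH:10][c:9](=[O:1])[cH:6]1`. On the left stands `[O:1]=[C:9]=[CH:10][C:3](=[O:4])c1ccccc1`, with a phenyl group on C3, O4 double-bonded to C3, and C10 joining C3 to C9, which carries O1. Beside it stands `[CH:6]#[C:7]SC`: C6 is the alkyne end that bears hydrogen, and C7 carries the methylthio group. As drawn, O4-C7 and C9-C6 are the two new bonds, and they close the ring of `CSc1cc(=O)cc(-c2ccccc2)o1`.

In the methoxy member, the alkyne is `[CH:6]#[C:7]OC`: a methoxy group stands on C7 where the methylthio group stood. The group that varies sits directly on C7, an atom that gains a bond, and everything else stays as drawn.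

What should this one change do? The forecaster reasoned that the alkyne would have to supply electrons to an electrophilic C9. It expected oxygen on C7 to polarize the triple bond toward C6 and to stabilize positive character developing on C7. It thought sulfur would be the weaker donor, with a poorer size match between its lone pair and the carbon orbital. The diffuse cloud of the methylthio group should also repel the incoming O4 more than the methoxy group would. The forecaster concluded that the methoxy member would have the lower barrier, and it guessed a figure for the gap.

The level is ωB97M-V/def2-TZVP//B3LYP-D3(BJ)/def2-SVP in the gas phase and the energies are given in electronic energy, unless something else is named; a barrier is counted from the separated molecules. The blind forecast that the methoxy member would have the lower barrier holds: the barrier in electronic energy above the separated molecules at ωB97M-V/def2-TZVP//B3LYP-D3(BJ)/def2-SVP in the gas phase for the methylthio member, 13.2 kcal/mol, is higher than that for the methoxy member, 9.9 kcal/mol. As for the size, the blind forecast of 2.0 kcal/mol for the gap by which the methoxy member would lie below the other, both barriers taken in electronic energy above the separated molecules at ωB97M-V/def2-TZVP//B3LYP-D3(BJ)/def2-SVP in the gas phase, came out 1.3 kcal/mol too small, which counts as a hit. In the calculation, the barrier in electronic energy above the separated molecules at ωB97M-V/def2-TZVP//B3LYP-D3(BJ)/def2-SVP in the gas phase of the methylthio member lies 3.3 kcal/mol above that of the methoxy member.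

Now we turn to the transition states themselves. The charges are IAO charges and the bond orders are of Wiberg's kind, in the IAO basis, at B3LYP-D3(BJ)/def2-SVP. The transition state is early in both members.

We begin at C7, where the group sits, and ask about O4-C7. How long is it in each member? O4-C7 at the transition state of the methoxy member, 2.65 Å, is shorter than that bond at the transition state of the methylthio member, 2.77 Å. And how long is the other forming bond, C9-C6? C9-C6 at the transition state of the methoxy member, 2.10 Å, is longer than that bond at the transition state of the methylthio member, 2.03 Å. Within each member we now compare the two bonds. At the transition state of the methoxy member, O4-C7 is less advanced than C9-C6, and C9-C6 is further along than O4-C7 at the transition state of the methylthio member.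

Next we read the charges, beginning with the atom that carries the group. The charge on C7 at the transition state of the methylthio member, -0.11 e, is more negative than that at the transition state of the methoxy member, 0.28 e, and the charge on C6 at the transition state of the methylthio member, -0.21 e, is more positive than that at the transition state of the methoxy member, -0.32 e. For the remaining two reacting atoms, the two members are about the same in the charge on O4 and the charge on C9, all at the transition state.

We follow the step to its end, the ring of each product. At the products, the reaction energy in electronic energy between the separate, relaxed molecules of the two sides at ωB97M-V/def2-TZVP//B3LYP-D3(BJ)/def2-SVP in the gas phase for the methylthio member, -56.2 kcal/mol, is higher than that for the methoxy member, -70.8 kcal/mol.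

Does the O4-C7 distance at the transition state go along with the barrier in this pair?

In this pair the lower barrier in electronic energy above the separated molecules at ωB97M-V/def2-TZVP//B3LYP-D3(BJ)/def2-SVP in the gas phase goes with the shorter O4-C7 distance at the transition state.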